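How high is the barrier for joining `[CH2:8]=[C:2]=O` and `C[C:4](Cl)=[C:6]=O` into `CC1(Cl)C(=O)CC1=O`, and how much does that number differ from level to level?

Two bonds have to form, C8-C6 and C2-C4. No bond has to break outright: C8-C2 drops to a single bond, and C4-C6 drops to a single bond. The four carbons C2, C8, C6 and C4 close a four-membered ring in the product, with C4 bearing the methyl group and the chlorine, and with C8 as a methylene group between the two carbonyl carbons C2 and C6. The step drawn here, read from left to right, is a [2+2] cycloaddition of two ketenes to a cyclobutane-1,3-dione.

Three questions are open. How high is the saddle point above the separated molecules? What energy separates the two sides of the step? Which way does each of these numbers shift from one level to the next, and by how much?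

The saddle point and the minima on both sides were optimised at B3LYP-D3(BJ)/def2-SVP, and every other level here is a single point on those structures. Energies are given in electronic energy at B3LYP-D3(BJ)/def2-SVP in the gas phase, unless something else is named, and a barrier is counted from the separated molecules. In the calculation, the two ketenes face a barrier of 8.0 kcal/mol in electronic energy above the separated molecules at B3LYP-D3(BJ)/def2-SVP in the gas phase. For the step as a whole, the same level gives a -31.4 kcal/mol reaction energy in electronic energy between the separate, relaxed molecules of the two sides at B3LYP-D3(BJ)/def2-SVP in the gas phase.

Next comes a single point on the same structures. Here the two ketenes face a barrier of 10.6 kcal/mol in electronic energy above the separated molecules at M06-2X/6-31G(d)//B3LYP-D3(BJ)/def2-SVP in the gas phase. The step as a whole comes with a -35.2 kcal/mol reaction energy in electronic energy between the separate, relaxed molecules of the two sides at M06-2X/6-31G(d)//B3LYP-D3(BJ)/def2-SVP in the gas phase. Set against B3LYP-D3(BJ)/def2-SVP, M06-2X/6-31G(d)//B3LYP-D3(BJ)/def2-SVP raises the barrier, counted from the separated molecules, by 2.5 kcal/mol, both in electronic energy in the gas phase.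

One further single point remains, again on the same structures. The two ketenes now face a barrier of 13.5 kcal/mol in electronic energy above the separated molecules at M06-2X/def2-TZVP//B3LYP-D3(BJ)/def2-SVP in the gas phase. The step as a whole comes with a -27.5 kcal/mol reaction energy in electronic energy between the separate, relaxed molecules of the two sides at M06-2X/def2-TZVP//B3LYP-D3(BJ)/def2-SVP in the gas phase. Set against B3LYP-D3(BJ)/def2-SVP, M06-2X/def2-TZVP//B3LYP-D3(BJ)/def2-SVP raises the barrier, counted from the separated molecules, by 5.5 kcal/mol, both in electronic energy in the gas phase.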